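A first look at the two structures would fix on the aldehyde carbonyl group, and it would find no catalyst or other activator beside it. The step as drawn runs `C[C:3]([CH:7]=[CH2:5])=[CH2:2].c1coc(C[CH:8]=[O:6])c1>>C[C:3]1=[CH:7][CH2:5][O:6][C@H:8](Cc2ccco2)[CH2:2]1`. The step drawn here, read from left to right, is a hetero-Diels-Alder reaction of a diene with a heterodienophile. Partner A is `[CH2:5]=[CH:7][C:3](=[CH2:2])C`, which bears C2, C3, C5 and C7, and partner B is `[O:6]=[CH:8]Cc1ccco1`, which bears O6 and C8. Partner A carries a methyl group on C3, and partner B carries a furan ring on a methylene group attached to the carbonyl carbon C8. Two bonds form, C2-C8 and C5-O6, and the product holds a six-membered ring made of C2, C3, C7, C5, O6 and C8. C3-C7 rises to a double bond, C2-C3 and C7-C5 drop to single bonds, and C8-O6 drops to a single bond.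

The forecaster reasoned that this carbonyl group would behave as that of a simple alkyl aldehyde, neither conjugated nor electron-poor. The forecaster expected a wide electronic gap between the partners, and that gap should make the barrier high. The forecaster reasoned that the furan ring would give no real stabilization, since a saturated spacer would keep it out of conjugation with the carbonyl group. The forecaster judged that this substituent would raise the barrier slightly and would leave the electronic picture unchanged. The forecaster argued that the methyl group on C3 would strengthen the donor character of partner A, and it reasoned that the largest nucleophilic coefficient would sit on the adjacent terminus C2. The forecaster expected C2-C8 to join the most nucleophilic diene carbon to the electrophilic carbonyl carbon, and it expected C5-O6 to be clearly the longer of the two new bonds. The forecaster concluded that both bonds would be partly formed at the saddle point, and it judged the transition state to be central.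

The saddle point of the calculation carries a single imaginary frequency of 555i cm-1. Its reacting atoms form a ring of six atoms, in an endo arrangement. C2-C8 makes up 64% of the stretching of the two forming bonds in the imaginary mode, and C5-O6 makes up 36% of the stretching of the two forming bonds in the imaginary mode. Along the path the bonds change in one stage.

Consider the carbon-carbon bond in the optimised structure, which has C2-C8 at 2.03 Å at the transition state. The forecast of 2.05 Å for C2-C8 proved 0.02 Å too long, which counts as a hit. That distance compares with C2-C8 at 1.53 Å at the product end of the path. For the carbon-oxygen bond the same structure has C5-O6 at 2.05 Å at the transition state. The forecast of 2.35 Å for C5-O6 proved 0.30 Å too long. Set beside this stands C5-O6 at 1.41 Å at the product end of the path.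

How high does the path climb to this geometry? Unless something else is named, barriers are counted from the separated molecules and given in electronic energy, in the gas phase, at ωB97M-V/def2-TZVP//B3LYP-D3(BJ)/def2-SVP. Each partner must be reshaped to reach the saddle point. The electronic distortion energy of partner A at B3LYP-D3(BJ)/def2-SVP in the gas phase, 26.3 kcal/mol, is larger than that of partner B, 15.4 kcal/mol. Between the reshaped molecules acts an electronic interaction energy of -23.9 kcal/mol between the two distorted partners at the transition state at B3LYP-D3(BJ)/def2-SVP in the gas phase. The 26.3 kcal/mol of electronic energy to distort partner A, the 15.4 kcal/mol of electronic energy to distort partner B and the electronic interaction energy of -23.9 kcal/mol between them add up to the barrier of 17.8 kcal/mol in electronic energy above the separated molecules at B3LYP-D3(BJ)/def2-SVP in the gas phase. The climb itself comes out as a 22.8 kcal/mol barrier in electronic energy above the separated molecules at ωB97M-V/def2-TZVP//B3LYP-D3(BJ)/def2-SVP in the gas phase. The blind forecast of 30.0 kcal/mol for the barrier in electronic energy above the separated molecules at ωB97M-V/def2-TZVP//B3LYP-D3(BJ)/def2-SVP in the gas phase proved 7.2 kcal/mol too high. Beyond the saddle point comes a reaction energy that comes to -30.1 kcal/mol in electronic energy between the separate, relaxed molecules of the two sides at ωB97M-V/def2-TZVP//B3LYP-D3(BJ)/def2-SVP in the gas phase.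

How is electron density shared out at the saddle point? By bond order is meant the Wiberg bond order in the IAO basis, by charge the IAO charge, at B3LYP-D3(BJ)/def2-SVP. Between the two molecules, partner A has given up 0.20 e of charge at the transition state, and partner B has taken up 0.20 e of charge at the transition state. The carbonyl oxygen goes from a charge of -0.37 e on O6 at the reactant end of the path to a charge of -0.45 e on O6 at the transition state. The carbonyl carbon goes from a charge of 0.28 e on C8 at the reactant end of the path to a charge of 0.17 e on C8 at the transition state. At one diene terminus the calculation has a charge of -0.28 e on C5 at the reactant end of the path and a charge of -0.13 e on C5 at the transition state. The other terminus shows a charge of -0.30 e on C2 at the reactant end of the path and a charge of -0.30 e on C2 at the transition state.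

How far have the bonds come at this point? The two new bonds show a bond order of 0.48 for C2-C8 and a bond order of 0.35 for C5-O6. The three carbon-carbon bonds of the diene unit show a bond order of 1.38 for C3-C7, a bond order of 1.38 for C2-C3 and a bond order of 1.50 for C7-C5. The carbonyl unit has a bond order of 1.44 for C8-O6. C2-C8 has covered 49% of the way to its product bond order, and C5-O6 has covered 35% of the way to its product bond order. On average the two forming bonds stand at 42% of their change in bond order. The blind forecast that the transition state would be central holds: this is a central transition state.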